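Question: for `CC(C)=[CH:4][NH:2]C.O=[C:5]=[O:6]>>CC(C)=[CH:4][O:6][C:5](=O)[NH:2]C`, how high is the barrier, how long are the two new bonds at the saddle point, and where between the two sides does the transition state stand?

The forecaster pictured a single four-centre exchange on seeing the structures. It reasoned that a ring of four reacting atoms should give poor overlap, so the barrier should be large. The forecaster argued that the lone pair on nitrogen should be a good nucleophile toward the carbon of carbon dioxide. It reasoned that the methyl groups on the far alkene carbon and on nitrogen should add push to that attack. The forecaster thought that the bond between nitrogen and the vinylic carbon should cost extra to break, since it pictured the lone pair conjugated with the alkene. It reasoned that the oxygen should be a weak nucleophile toward the vinylic carbon. The forecaster concluded that the carbon-nitrogen bond should be the more advanced of the two new bonds, and that the carbon-oxygen bond should still be long. It assumed that bond order would be roughly conserved around the ring, so the transition state should be central. The forecaster judged that the nucleophilic push would offset part of the cost of the four-membered ring, and that the barrier would come out accordingly.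

Now the structures themselves. The reactants are `CC(C)=[CH:4][NH:2]C` and `O=[C:5]=[O:6]`, and the product is the one molecule `CC(C)=[CH:4][O:6][C:5](=O)[NH:2]C`. In the reactant N2 carries a methyl group and a hydrogen and is bonded to C4. In the product N2 is bonded to C5, and O6 stands between C5 and C4. Between the two pictures C5-N2 forms, C4-O6 forms, and N2-C4 breaks. The reacting atoms N2, C5, O6 and C4 make up a ring of four atoms at the saddle point.

For the geometry of that ring the calculation gives 1.50 Å for C5-N2 and 1.82 Å for C4-O6 and 1.88 Å for N2-C4 at the transition state. A word on definitions is needed here: bond orders are Wiberg bond orders in the IAO basis and charges are IAO charges, at B3LYP-D3(BJ)/def2-SVP on the data set's geometries. The calculation assigns the two new bonds a bond order of 0.84 for C5-N2 at the transition state and a bond order of 0.49 for C4-O6. The breaking bond shows a bond order of 0.50 for N2-C4, and the carbon dioxide bond inside the ring shows a bond order of 1.30 for C5-O6. On how far each new bond has come: C5-N2 has made 72% of its change in bond order, and C4-O6 has made 49% of its change in bond order. For the breaking bond, N2-C4 has made 56% of its change in bond order. Over the ring, on average the three forming and breaking bonds stand at 59% of their change in bond order.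

The question of height comes next, and with it a convention: unless something else is named, an energy here is an electronic energy at B3LYP-D3/TZVP in the gas phase, and a barrier is counted from the separate reactants, each as the data set optimised it on its own. The RGD1 data set gives the energies, at B3LYP-D3/TZVP; ours, on the set's geometries, are the bond orders and charges, at B3LYP-D3(BJ)/def2-SVP; the set assigned the saddle point to this reaction with a trained classifier, and it reports no path followed from it at a DFT level. For the forward direction the calculation gives a barrier in electronic energy at B3LYP-D3/TZVP in the gas phase (above the separate reactants, each as the data set optimised it on its own) that comes to 64.8 kcal/mol. Between the two sides it gives a reaction energy in electronic energy at B3LYP-D3/TZVP in the gas phase (between the molecules of the two sides, each as the data set optimised it on its own) that comes to 1.3 kcal/mol. For the way back it gives a reverse barrier in electronic energy at B3LYP-D3/TZVP in the gas phase (above the product as the data set optimised it on its own) that comes to 63.5 kcal/mol.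

The verdicts, item by item. On the bond from nitrogen to the carbon dioxide carbon: the blind forecast of 1.60 Å for C5-N2 at the transition state came out 0.10 Å too long, which counts as a hit. On the bond from oxygen to the vinylic carbon: the forecast of 1.95 Å for C4-O6 came out 0.13 Å too long, which counts as a hit. On the position of the saddle point: the blind forecast that the transition state would be central holds: this is a central transition state. On the barrier: the blind forecast of 42.0 kcal/mol for the barrier in electronic energy at B3LYP-D3/TZVP in the gas phase (above the separate reactants, each as the data set optimised it on its own) came out 22.8 kcal/mol too low.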